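Both reactions start from the same partner, `CCC/[C:9](C)=[S+:8]/[O-:7]`, in which C9 carries a propyl and a methyl group and is bonded to S8, and S8 to O7. The other partner is a terminal alkyne. In `[CH:1]#[C:5]CC(F)(F)F` the terminal carbon C1 carries hydrogen, and C5 carries a methylene that bears the trifluoromethyl group; in `[CH:1]#[C:5]Cc1ncco1` the same methylene bears an oxazol-2-yl ring. The one change sits on the methylene next to C5, an atom that takes a new bond.

As drawn, the trifluoromethyl member runs `CCC/[C:9](C)=[S+:8]/[O-:7].FC(F)(F)C[C:5]#[CH:1]>>CCC[C@:9]1(C)[S:8][O:7][CH:1]=[C:5]1CC(F)(F)F`, and the oxazol-2-yl member runs `CCC/[C:9](C)=[S+:8]/[O-:7].c1coc(C[C:5]#[CH:1])n1>>CCC[C@:9]1(C)[S:8][O:7][CH:1]=[C:5]1Cc1ncco1`. Two bonds form, C9-C5 and O7-C1, and a five-membered ring of C9, S8, O7, C1 and C5 closes.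

What should the change do to the barrier? From the structures the forecaster expected the filled orbital of the sulfur-oxygen partner to interact mainly with the empty orbital of the alkyne. It reasoned that lowering this empty orbital would help. The forecaster thought the three fluorines would pull it down even through the methylene. The oxazol-2-yl ring was expected to withdraw much less. The forecaster expected the trifluoromethyl member to have the lower barrier, and it guessed a definite gap.

The level is ωB97M-V/def2-TZVP//B3LYP-D3(BJ)/def2-SVP in the gas phase and the energies are given in electronic energy, unless something else is named; a barrier is counted from the separated molecules. On the direction of the effect, the blind forecast that the trifluoromethyl member would have the lower barrier does not hold: the barrier in electronic energy above the separated molecules at ωB97M-V/def2-TZVP//B3LYP-D3(BJ)/def2-SVP in the gas phase for the trifluoromethyl member, 25.3 kcal/mol, is higher than that for the oxazol-2-yl member, 24.1 kcal/mol. As for the size of the gap, the blind forecast of 1.5 kcal/mol for the gap by which the trifluoromethyl member would lie below the other, both barriers taken in electronic energy above the separated molecules at ωB97M-V/def2-TZVP//B3LYP-D3(BJ)/def2-SVP in the gas phase, came out 2.7 kcal/mol too large. Between the two members, the barrier in electronic energy above the separated molecules at ωB97M-V/def2-TZVP//B3LYP-D3(BJ)/def2-SVP in the gas phase of the oxazol-2-yl member lies 1.2 kcal/mol below that of the trifluoromethyl member.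

Next comes the transition state. Bond orders are Wiberg bond orders in the IAO basis, at B3LYP-D3(BJ)/def2-SVP. The changed group stands next to C5, and the bond to ask about there is C9-C5, with O7-C1 at the terminal carbon beside it. How do these two new bonds stand against each other in each member? O7-C1 and C9-C5 are about equally far along at the transition state of the trifluoromethyl member, and at the transition state of the oxazol-2-yl member, C9-C5 and O7-C1 are about equally far along. Where on the path does each member stand? The transition state is early in both members. And the measures of progress, member against member? The two members are about the same in the mean share of their change in bond order that the two forming bonds have made, the share of its change in bond order that C9-C5 has made, the share of its change in bond order that O7-C1 has made and the synchronicity, all at the transition state.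

Where does the step end? The reaction energy in electronic energy between the separate, relaxed molecules of the two sides at ωB97M-V/def2-TZVP//B3LYP-D3(BJ)/def2-SVP in the gas phase for the oxazol-2-yl member, -49.6 kcal/mol, is lower than that for the trifluoromethyl member, -47.3 kcal/mol. Beside the barriers above stands a second pair: the barrier in electronic energy above the separated molecules at B3LYP-D3(BJ)/def2-SVP in the gas phase for the oxazol-2-yl member, 13.4 kcal/mol, is lower than that for the trifluoromethyl member, 15.5 kcal/mol.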